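`C[C:3](C)=[CH2:5].O=[N+]([O-])c1ccc([C:4](=[O:10])[O:7][OH:8])cc1>>C[C:3]1(C)[CH2:5][O:8]1.O=[N+]([O-])c1ccc([C:4]([OH:10])=[O:7])cc1`

`C[C:3](Cl)=[CH2:5].O=[N+]([O-])c1ccc([C:4](=[O:10])[O:7][OH:8])cc1>>C[C@:3]1(Cl)[CH2:5][O:8]1.O=[N+]([O-])c1ccc([C:4]([OH:10])=[O:7])cc1`

The two reactions shown share their class: either one, taken from left to right as drawn, is an epoxidation of an alkene by a peracid (the Prilezhaev reaction).

One group separates the two reactions: on C3 of the alkene, the methyl member carries a second methyl group where the chloro member carries a chloro group. Two molecules stand on the left-hand side of each reaction. One is the alkene, with a double bond between C3 and the methylene carbon C5. The other, common to both members, is the peracid: a benzene ring with a nitro group para to the carbon C4. In it, C4 has a double bond to O10 and a single bond to O7, O7 is bonded to O8, and O8 bears H8. Two molecules also stand on the right-hand side. One is an epoxide, whose three-membered ring consists of C3, C5 and O8. The other is a carboxylic acid with the nitro-substituted ring, in which C4 has a double bond to O7 and a single bond to O10, and O10 bears the former H8. Between the two sides, C5-O8, C3-O8 and H8-O10 form, while O8-H8 and O8-O7 break. C3-C5 drops to a single bond, C4-O10 drops to a single bond, and O7-C4 rises to a double bond. The varied group sits directly on C3, an atom whose bonds change. On the left-hand side C3 is an alkene carbon; on the right-hand side it is a ring carbon of the epoxide, bonded to O8.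

Neither the kind of energy nor the medium changes: each number is an electronic reaction energy in the gas phase; structures are not part of the comparison: reactants and products are those optimised at B3LYP-D3(BJ)/def2-SVP for both levels; either member's reaction energy is a difference between the separate, relaxed molecules of the two sides: right-hand side less left-hand side; which member has the lower, that is the more negative, reaction energy is said only for differences above 1.0 kcal/mol.

The methyl member's reaction energy at M06-2X/def2-TZVP amounts to -55.7 kcal/mol, the chloro member's to -54.4 kcal/mol: the methyl member is lower in reaction energy by 1.3 kcal/mol.

The reaction energies at ωB97M-V/def2-TZVP are -52.5 kcal/mol (the methyl member) and -51.6 kcal/mol (the chloro member); neither is named as the lower, since 0.9 kcal/mol is too close to call.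

Run the chloro member's reaction forwards and the methyl member's backwards, on paper: the energy of that exchange is the chloro member's reaction energy less the methyl member's.

The step from M06-2X/def2-TZVP to ωB97M-V/def2-TZVP changes the reaction energy of the methyl member by +3.2 kcal/mol and that of the chloro member by +2.8 kcal/mol; the difference reads +1.3 kcal/mol at M06-2X/def2-TZVP and +0.9 kcal/mol at ωB97M-V/def2-TZVP and so changes by 0.4 kcal/mol.

From 412 reactions of this class 570 pairs were formed and counted: a reaction energy shifts by 3.1 kcal/mol in the median, a difference by 0.1 kcal/mol (sizes only); eight in ten differences change by 0.4 kcal/mol at most; of 315 pairs with a lower member at M06-2X/def2-TZVP, that member is still the lower at ωB97M-V/def2-TZVP in 292, the other one in none, and the call is too close in 23; this pair is part of that count.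

If the pair is a new one of this class, the difference at M06-2X/def2-TZVP is kept as the estimate at ωB97M-V/def2-TZVP, with 0.4 kcal/mol either way covering eight cases out of ten; of the 315 ranked pairs the ranking survives in 292; for a single reaction energy the median shift is 3.1 kcal/mol, two times the difference's 0.1 kcal/mol or more; whether either level is right in itself, these counts do not say.

This pair's own difference changes by 0.4 kcal/mol between the two settings, within the rule's 0.4 kcal/mol; and a ranking is possible at M06-2X/def2-TZVP (the methyl member lower) but not at ωB97M-V/def2-TZVP.

How often such an estimate holds was counted on some computed cases of the class; for further cases it may hold less often.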